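Let us start with what stands on the board. On the left we have `[CH2:2]=[CH:3]/[CH:4]=[CH:9]/OC`: a methoxy group sits on C9, and the chain runs from C9 through C4 and C3 to a methylene end at C2. Next to it is `N#C/[CH:7]=[CH:8]/Cl`, with the cyano group on C7 and a chlorine atom on C8.

The step drawn here, read from left to right, is a Diels-Alder reaction.

Two bonds form, C2-C8 and C9-C7. C3-C4 rises to a double bond. C2-C3 drops to a single bond, C4-C9 drops to a single bond, and C8-C7 drops to a single bond. The product `CO[C@@H:9]1[CH:4]=[CH:3][CH2:2][C@@H:8](Cl)[C@@H:7]1C#N` has a ring of six carbons, with the methoxy group, the cyano group and the chlorine atom on C9, C7 and C8.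

So what do we want to know? How high is the barrier for this step? What does each level give for this one saddle point? How far does each stand from the level of the geometry?

The saddle point and the minima on both sides were optimised at B3LYP-D3(BJ)/def2-SVP, and at the saddle point the reacting atoms form a ring of six atoms, endo in shape. Every other level we write up here is a single point on those geometries. Unless something else is named, an energy here is an electronic energy at B3LYP-D3(BJ)/def2-SVP in the gas phase, and a barrier is counted from the separated molecules.

We begin at the geometry's own level, with a barrier of 11.4 kcal/mol in electronic energy above the separated molecules at B3LYP-D3(BJ)/def2-SVP in the gas phase. Next we swap only the basis set, and on those same geometries the calculation gives a barrier of 10.6 kcal/mol in electronic energy above the separated molecules at B3LYP-D3(BJ)/6-31G(d)//B3LYP-D3(BJ)/def2-SVP in the gas phase. Another functional on another basis set brings a barrier of 12.8 kcal/mol in electronic energy above the separated molecules at PBE0-D3(BJ)/def2-TZVP//B3LYP-D3(BJ)/def2-SVP in the gas phase. On that basis set, the next functional in our row brings a barrier of 17.8 kcal/mol in electronic energy above the separated molecules at M06-2X/def2-TZVP//B3LYP-D3(BJ)/def2-SVP in the gas phase. The final entry in the row is a barrier of 18.4 kcal/mol in electronic energy above the separated molecules at ωB97M-V/def2-TZVP//B3LYP-D3(BJ)/def2-SVP in the gas phase.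

What about the far end of the step? We take the reaction energies in the same order of levels. At the top of the column we write a -40.3 kcal/mol reaction energy in electronic energy between the separate, relaxed molecules of the two sides at B3LYP-D3(BJ)/def2-SVP in the gas phase. Beneath it goes a -40.9 kcal/mol reaction energy in electronic energy between the separate, relaxed molecules of the two sides at B3LYP-D3(BJ)/6-31G(d)//B3LYP-D3(BJ)/def2-SVP in the gas phase. The third line carries a -43.2 kcal/mol reaction energy in electronic energy between the separate, relaxed molecules of the two sides at PBE0-D3(BJ)/def2-TZVP//B3LYP-D3(BJ)/def2-SVP in the gas phase. The fourth carries a -40.5 kcal/mol reaction energy in electronic energy between the separate, relaxed molecules of the two sides at M06-2X/def2-TZVP//B3LYP-D3(BJ)/def2-SVP in the gas phase. The column closes with a -43.4 kcal/mol reaction energy in electronic energy between the separate, relaxed molecules of the two sides at ωB97M-V/def2-TZVP//B3LYP-D3(BJ)/def2-SVP in the gas phase.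

Now we return to the barriers and set each single point against the geometry's own level, keeping our order. We take the basis-set swap to begin with. Set against B3LYP-D3(BJ)/def2-SVP, B3LYP-D3(BJ)/6-31G(d)//B3LYP-D3(BJ)/def2-SVP moves the barrier, counted from the separated molecules, by 0.8 kcal/mol, which counts as about the same, both in electronic energy in the gas phase. We move along to the third level of the row. Set against B3LYP-D3(BJ)/def2-SVP, PBE0-D3(BJ)/def2-TZVP//B3LYP-D3(BJ)/def2-SVP raises the barrier, counted from the separated molecules, by 1.3 kcal/mol, both in electronic energy in the gas phase. Then comes the fourth. Set against B3LYP-D3(BJ)/def2-SVP, M06-2X/def2-TZVP//B3LYP-D3(BJ)/def2-SVP raises the barrier, counted from the separated molecules, by 6.4 kcal/mol, both in electronic energy in the gas phase. That leaves the final entry. Set against B3LYP-D3(BJ)/def2-SVP, ωB97M-V/def2-TZVP//B3LYP-D3(BJ)/def2-SVP raises the barrier, counted from the separated molecules, by 7.0 kcal/mol, both in electronic energy in the gas phase.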